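On seeing these two structures, the forecaster thought neither molecule would be eager to react. The reaction as drawn is `Br[c:3]1o[cH:4][cH:2][cH:8]1.FC(F)[CH:6]=[O:9]>>FC(F)[C@@H:6]1[C@:3]2(Br)O[C@@H:4]([CH:2]=[CH:8]2)[O:9]1`. The step drawn here, read from left to right, is a hetero-Diels-Alder reaction of a diene with a heterodienophile. Partner A is `Br[c:3]1[cH:8][cH:2][cH:4]o1`, which bears C2, C3, C4 and C8, and partner B is `[O:9]=[CH:6]C(F)F`, which bears C6 and O9.

C3 and C4 are the two ring carbons bonded to the ring oxygen, and C3 carries the bromine. C2 and C8 are the other two ring carbons, with C8 bonded to C3 and C2 bonded to C4. In partner B, C6 carries the difluoromethyl group and is double-bonded to O9. Two bonds form in this step, C3-C6 and C4-O9. Read off the drawing, C8-C2 rises to a double bond, C3-C8 and C2-C4 each drop to a single bond, and C6-O9 drops to a single bond. The ring oxygen ends up as a bridge between C3 and C4, the bromine stays on C3 and the difluoromethyl group stays on C6.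

The forecaster reasoned that the furan ring would have to give up its special stabilisation to serve as the diene. It thought a carbonyl group a sluggish partner unless activated. The forecaster argued that the difluoromethyl group would pull down the empty orbital of the carbonyl and make C6 strongly attractive to electrons. That effect should be what drives the reaction. From that balance the forecaster guessed a figure for the barrier.

For the new bonds, the forecaster reasoned that the polarity of the partners should settle the matter. It expected C3 to attack C6 first, so C3-C6 should be clearly advanced at the saddle point. The forecaster expected C4-O9 to trail and stay long, because it judged the carbonyl oxygen to be the less reactive end. The forecaster reasoned that the lone pair on the ring oxygen would steady a cation-like C4 while that bond forms late. The forecaster thought the lost ring stabilisation would leave the adduct with no great reward. It concluded that the transition state should sit central on the path, neither clearly early nor clearly late.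

I take the result in working order: orbitals, energies, then bonds. For all that comes next, unless the sentence names something else, read every energy as electronic energy at PBE0-D3(BJ)/def2-TZVP on geometries from B3LYP-D3(BJ)/def2-SVP in the gas phase and every barrier as measured from the separated molecules. The path computed for this step runs through the exo saddle point, though the endo one is lower in energy. On one side stand the HOMO of partner A at -6.3 eV at B3LYP-D3(BJ)/def2-SVP and the LUMO of partner A at -0.1 eV at B3LYP-D3(BJ)/def2-SVP. On the other stand the HOMO of partner B at -7.9 eV at B3LYP-D3(BJ)/def2-SVP and the LUMO of partner B at -1.9 eV at B3LYP-D3(BJ)/def2-SVP. Which pair of orbitals sits closer? The gap from the HOMO of partner B to the LUMO of partner A at B3LYP-D3(BJ)/def2-SVP, 7.8 eV, is larger than the gap from the HOMO of partner A to the LUMO of partner B at B3LYP-D3(BJ)/def2-SVP, 4.4 eV.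

Getting each molecule into shape has a price, and the calculation puts it at 27.9 kcal/mol of electronic energy to distort partner A into its transition-state shape at B3LYP-D3(BJ)/def2-SVP in the gas phase and 18.3 kcal/mol of electronic energy to distort partner B into its transition-state shape at B3LYP-D3(BJ)/def2-SVP in the gas phase. Against that price stands an electronic interaction energy of -27.9 kcal/mol between the two distorted partners at the transition state at B3LYP-D3(BJ)/def2-SVP in the gas phase. How high is the climb? Level after level on the same structures (the saddle point and the minima on both sides, from B3LYP-D3(BJ)/def2-SVP), the barrier in electronic energy above the separated molecules in the gas phase reads 18.3 kcal/mol at B3LYP-D3(BJ)/def2-SVP, 16.9 kcal/mol at B3LYP-D3(BJ)/6-31G(d), 22.5 kcal/mol at B3LYP-D3(BJ)/def2-TZVP, 21.5 kcal/mol at M06-2X/def2-TZVP and 18.3 kcal/mol at PBE0-D3(BJ)/def2-TZVP. The blind forecast of 24.0 kcal/mol for the barrier in electronic energy above the separated molecules at PBE0-D3(BJ)/def2-TZVP//B3LYP-D3(BJ)/def2-SVP in the gas phase was 5.7 kcal/mol too high. Over the whole step the calculation arrives at a reaction energy that comes to -5.0 kcal/mol in electronic energy between the separate, relaxed molecules of the two sides at PBE0-D3(BJ)/def2-TZVP//B3LYP-D3(BJ)/def2-SVP in the gas phase. The path has a single stage.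

How long are the two new bonds? They settle in with a C3-C6 distance of 1.58 Å at the product end of the path and a C4-O9 distance of 1.45 Å. At the saddle point the optimised structure has a C3-C6 distance of 1.95 Å at the transition state. The forecast of 2.05 Å for C3-C6 was 0.10 Å too long, which counts as a hit. The same structure also has a C4-O9 distance of 1.98 Å. As to the carbon-oxygen bond, the forecast of 2.35 Å for C4-O9 was 0.37 Å too long.

How far have the bonds come at the saddle point? Here by bond order is meant the Wiberg bond order in the IAO basis, by charge the IAO charge, at B3LYP-D3(BJ)/def2-SVP. The two new bonds appear as C3-C6 with a bond order of 0.54 at the transition state and C4-O9 with a bond order of 0.37. Around the old ring the structure has C8-C2 with a bond order of 1.62, C3-C8 with a bond order of 1.19 and C2-C4 with a bond order of 1.23. The old carbonyl link appears as C6-O9 with a bond order of 1.37. Charge moves between the molecules as well: partner A has given up 0.28 e of charge at the transition state, and partner B has taken up 0.28 e of charge at the transition state. C3-C6 has made 57% of its change in bond order at the transition state, and C4-O9 has made 41% of its change in bond order. On average the two forming bonds stand at 49% of their change in bond order. The blind forecast that the transition state would be central holds: the saddle point is central.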